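At the reactant end of the path nothing has started to change, and the two molecules stand as drawn: `C/[N:3]=[N+:9](\C)[N-:1]C1CC1.C1C[CH:5]=[CH:2]O1>>C[N:3]1[N:9](C)[N:1](C2CC2)[C@@H:2]2OCC[C@H:5]12`. The step drawn here, read from left to right, is a 1,3-dipolar cycloaddition of an azimine to an alkene.

Take the nitrogen chain from one end to the other. N3 carries a methyl group and is drawn with a double bond to N9. N9, the middle nitrogen, carries another methyl group and the formal positive charge. N1 stands at the far end of the chain, joined to N9 by a single bond; it carries the formal negative charge and a cyclopropyl group, a ring of three carbons attached through one of them.

The other molecule is a dihydrofuran: a ring of five atoms with one oxygen and one carbon-carbon double bond, C5-C2. C2 carries one hydrogen and is bonded directly to the ring oxygen. C5 carries one hydrogen and is bonded to a ring methylene group, and a further methylene group links that one to the oxygen.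

Now the changes, read off the atom labels. N3-C5 forms, joining the methyl-bearing end of the chain to the alkene carbon beside the methylene group. N1-C2 forms, joining the cyclopropyl-bearing end of the chain to the alkene carbon that holds the oxygen. Those are the two new bonds, and no bond is broken outright. N3-N9 drops to a single bond. C5-C2 drops to a single bond.

In the product N3, N9 and N1 are all neutral as drawn, and each still bears its own group: methyl, methyl, cyclopropyl. They stand in a saturated ring of five atoms with C2 and C5, and that ring shares the bond C5-C2 with the oxygen ring, which keeps its five atoms. C2 now holds N1, the ring oxygen and one hydrogen besides C5; C5 holds N3, the ring methylene group and one hydrogen besides C2.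

Between these two ends, at the saddle point, the reacting atoms N3, N9, N1, C2 and C5 form a ring of five atoms, and the shape of the transition state is endo.

At B3LYP-D3(BJ)/def2-SVP in the gas phase: electronic energies, counted from the complex of the two partners; a bond's progress is the share made of its change in Wiberg bond order between the path's two ends. The barrier comes to 23.2 kcal/mol, the reaction energy to -23.6 kcal/mol. The saddle point has N3-C5 at 2.14 Å (bond order 0.40) and N1-C2 at 2.12 Å (bond order 0.38). The 45 steps of its class, computed alike, have a median of 39% for how far the two forming bonds have come at the saddle point, and eight of ten lie between 35% and 41%; here it is 39% on the mean: this step lies inside that span. Halved at the median of their reaction energies, -26.9 kcal/mol, these steps show a median of 38% at the saddle points of the more downhill half and of 40% in the other half: in this class the bonds have come less far at the saddle points of the more downhill steps; this step is of the less downhill half. Three classes computed alike, in the order of their median reaction energies, each with that median and with the median of how far the bonds have come at its saddle points: a 1,3-dipolar cycloaddition of a nitrile sulfide to an alkene, 410 steps: -33.6 kcal/mol, 27%; this step's class, 45 steps: -26.9 kcal/mol, 39%; a loss of dinitrogen from a 2,5-disubstituted tetrazole to a nitrile imine, 74 steps: +20.4 kcal/mol, 68%. A next step of this step's class has 4 points to allow for around the class's median: eight of ten or more of its steps keep within that; less far the more downhill that next step is. At the more reliable ωB97M-V/def2-TZVP the median reaction energy for the 1,3-dipolar cycloaddition of a nitrile sulfide to an alkene would be about -44 kcal/mol in place of -33.6 kcal/mol.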